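`O=[C:4]1[CH:8]=[C:5](C(F)(F)F)[C@@H:7]1C1CC1`

The ring here has four atoms: C4, C8, C5 and C7. C4 is the carbonyl carbon, with its oxygen outside the ring. Its two ring neighbours are C8, which bears one hydrogen, and C7, which bears one hydrogen and a cyclopropyl ring. C5 stands between C8 and C7, holds the trifluoromethyl group and is joined to C8 by the ring's double bond. So each of the two atoms next to the carbonyl carbon has a hydrogen, and the trifluoromethyl group is on the carbon across the ring from C4. C7 is the one stereocentre as drawn.

The reaction as drawn is `O=[C:4]1[CH:8]=[C:5](C(F)(F)F)[C@@H:7]1C1CC1>>O=[C:4]=[CH:8]/[C:5](C(F)(F)F)=[CH:7]/C1CC1`. As drawn, from left to right, this step is an electrocyclic ring opening of a cyclobutenone to a vinylketene.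

One bond is marked to break: C4-C7, the ring bond between the carbonyl carbon and the carbon with the cyclopropyl ring. No bond is drawn as forming between atoms that were apart. On the right-hand side C4-C8 rises to a double bond, C5-C7 rises to a double bond and C8-C5 drops to a single bond, and the four-membered ring is gone. The carbonyl oxygen stays on C4, and the cyclopropyl ring and the trifluoromethyl group stay on their carbons. Read along the open chain, the atoms run from the oxygen through C4, C8 and C5 to C7.

The numbers need two conventions. Unless the sentence names something else, read every energy as electronic energy at B3LYP-D3(BJ)/def2-SVP in the gas phase and every barrier as measured from the minimum at the reactant end of the path. The bond orders are of Wiberg's kind, in the IAO basis.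

The bond to watch is C4-C7. 2% into the stretch of the path in which the bonds change, the electronic energy at B3LYP-D3(BJ)/def2-SVP in the gas phase stands at 9.2 kcal/mol above the minimum at the reactant end of the path; C4-C7 is 1.66 Å long (bond order 0.85).

Where does the transition state lie? 55% of the stretch of the path in which the bonds change lies before the transition state.

How far has C4-C7 gone in its own change at that saddle point? At the transition state the breaking bond stands at 55% of its change in bond order; under 40% counts as early and over 60% as late, so it is central; the per cent of the stretch measures something else, the place on the way.

How high is that transition state? The step faces a barrier that comes to 23.3 kcal/mol in electronic energy above the minimum at the reactant end of the path at B3LYP-D3(BJ)/def2-SVP in the gas phase, beside a barrier that comes to 27.1 kcal/mol in electronic energy above the minimum at the reactant end of the path at ωB97M-V/def2-TZVP//B3LYP-D3(BJ)/def2-SVP in the gas phase. The path runs in one stage.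

At what place on the way does C4-C7 reach the midpoint of its change? C4-C7 has made half of its change by 52% of the stretch of the path in which the bonds change.

Then C4-C7 is the bond to look at again. 98% into the stretch of the path in which the bonds change, the electronic energy at B3LYP-D3(BJ)/def2-SVP in the gas phase stands at 10.5 kcal/mol above the minimum at the reactant end of the path; C4-C7 is 2.49 Å long (bond order 0.10). The point at 98% of that stretch is not the path's end: its energy stands 15.8 kcal/mol above the minimum at the product end of the path. The whole step has a reaction energy that comes to -5.3 kcal/mol in electronic energy between the minima at the two ends of the path at B3LYP-D3(BJ)/def2-SVP in the gas phase.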